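At the reactant end of the path every bond is still as drawn on the left of this scheme: `Br[C:9]#[N+:1][O-:6].C1CC[C:4](=[S:7])C1>>Br[C:9]1=[N:1][O:6][C:4]2(CCCC2)[S:7]1`. As drawn, from left to right, this step is a 1,3-dipolar cycloaddition of a nitrile oxide to a thiocarbonyl group.

On the left stand two molecules. In `[O-:6][N+:1]#[C:9]Br` the carbon C9 carries the bromine and a triple bond to N1. N1 carries a formal positive charge and a single bond to O6, and O6 carries a formal negative charge. In `[S:7]=[C:4]1CCCC1` the carbon C4 belongs to a five-membered ring of carbons and carries a double bond to S7. The other four ring atoms are methylene carbons, and they carry no label in the scheme.

The right side shows `Br[C:9]1=[N:1][O:6][C:4]2(CCCC2)[S:7]1`. There C9, N1, O6, C4 and S7 make up a new five-membered ring, C4 is shared with the carbocycle, and the bromine stays on C9. Reading across the arrow, two bonds form, C9-S7 and O6-C4, and each of them links the two molecules. C9-N1 drops to a double bond, and S7-C4 drops to a single bond. O6-N1 is drawn single on both sides. The formal charges are gone on the right. The structures leave open where the transition state lies on the path and how high it stands.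

Following these bonds along the path takes two conventions. Unless something else is named, an energy here is an electronic energy at B3LYP-D3(BJ)/def2-SVP in the gas phase and a barrier is counted from the complex of the two partners. The bond orders are of Wiberg's kind, in the IAO basis and the charges are IAO charges.

Where on the path does the transition state lie? The transition state comes at 27% of the stretch of the path in which the bonds change. The atom pairs to look at there are C9 with S7 and O6 with C4. At 27% of the stretch of the path in which the bonds change, the electronic energy at B3LYP-D3(BJ)/def2-SVP in the gas phase is 6.5 kcal/mol above the complex of the two partners, with C9-S7 at 2.46 Å (bond order 0.26), O6-C4 at 2.49 Å (0.16).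

How high is the climb from the complex? The calculation finds a barrier of 6.5 kcal/mol above the complex of the two partners, in electronic energy at B3LYP-D3(BJ)/def2-SVP in the gas phase. Beside it stands a barrier of 9.1 kcal/mol above the complex of the two partners, in electronic energy at ωB97M-V/def2-TZVP//B3LYP-D3(BJ)/def2-SVP in the gas phase.

How far has the change in bond order gone at the transition state, taken over the two forming bonds? At the transition state the two forming bonds stand, on average, at 21% of their change in bond order; under 40% counts as early and over 60% as late, so it is early; the per cent of the stretch measures something else, the place on the way.

Along the path the bonds change in one stage. The bonds to follow are still C9-S7 and O6-C4.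

Where do they stand towards the close of the stretch in which the bonds change? At 97% of the stretch of the path in which the bonds change, the electronic energy at B3LYP-D3(BJ)/def2-SVP in the gas phase is 31.6 kcal/mol below the complex of the two partners, with C9-S7 at 1.84 Å (bond order 0.99), O6-C4 at 1.55 Å (0.85). The path goes on beyond the point at 97% of that stretch: the energy there is still 5.3 kcal/mol above the minimum at the product end of the path. The step has a reaction energy of -36.9 kcal/mol between the minima at the two ends of the path, in electronic energy at B3LYP-D3(BJ)/def2-SVP in the gas phase. For steps of this kind the more reliable ωB97M-V/def2-TZVP puts the reaction energy about 10 kcal/mol lower than B3LYP-D3(BJ)/def2-SVP does, which would make it about -47 kcal/mol for this step.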